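What does the step `CC(=O)c1ccc([C:2]2=[CH:6][CH2:4][CH2:3]2)cc1>>CC(=O)c1ccc([C:2]([CH:6]=[CH2:4])=[CH2:3])cc1` do to the bonds of its four-membered ring, and how high is its barrier? C2 is the ring carbon that carries the aryl group, a benzene ring with an acetyl group in the para position to C2; the acetyl group stands on the benzene ring, outside the four reacting carbons. The step drawn here, read from left to right, is an electrocyclic ring opening of a cyclobutene.

The ring of the reactant has four carbons, C2, C6, C4 and C3 in that order around it, with one double bond and three single bonds. C2 bears the aryl group and no hydrogen. C6 bears one hydrogen and is joined to C2 by the double bond of the ring. C4 and C3 are methylene carbons with two hydrogens each, and the single bond between them lies across the ring from C6-C2. C4 is also singly bonded to C6, and C3 to C2. The hydrogens are the only substituents at C6, C4 and C3, and the aryl group is the only one at C2.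

C4-C3 breaks, and the four-membered ring is lost. C4-C6 rises to a double bond, C2-C3 rises to a double bond, and C6-C2 drops to a single bond. The product is an open chain with two new double bonds, with methylene ends at C3 and C4, and with the aryl group on C2. Each of the four carbons keeps its hydrogens.

On geometries from B3LYP-D3(BJ)/def2-SVP throughout: electronic energies in the gas phase, with barriers from the reactant at its lowest located minimum. This step's barrier reads 35.5 kcal/mol at B3LYP-D3(BJ)/def2-SVP and 33.3 kcal/mol at B3LYP-D3(BJ)/def2-TZVP, a move by -2.2 kcal/mol. Its class, 208 steps computed alike, has a median of -2.1 kcal/mol for that change, with eight of ten from -2.4 kcal/mol to -1.6 kcal/mol: this step lies inside that span. A next step of this class computed alike: its barrier at B3LYP-D3(BJ)/def2-SVP plus the class's median, give or take 0.5 kcal/mol, is what to expect at B3LYP-D3(BJ)/def2-TZVP: it held in eight of ten or more of these steps. This step's own sum, 33.4 kcal/mol, misses its barrier at B3LYP-D3(BJ)/def2-TZVP by 0.1 kcal/mol: within the allowance.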